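Start with what the drawing gives you, the whole step as labelled: `N#Cc1ccc(-c2cccc([C:7]3=[CH:3][C:1](=[O:10])[C:9](=[O:5])[O:6]3)c2)cc1>>N#Cc1ccc(-c2cccc([C:7]([CH:3]=[C:1]=[O:10])=[O:6])c2)cc1.[C-:9]#[O+:5]`. On the left you see a five-membered ring of C1, C3, C7, O6 and C9. What sits on the reacting atoms? C9 carries the carbonyl oxygen O5 and stands between O6 and C1. C1 carries a second carbonyl oxygen, O10, and C3 beside it carries one hydrogen. C7, joined to O6 and C3, bears the biaryl group that ends in a cyano group. Which bonds have to go? O6-C9 breaks and C9-C1 breaks, and C9 leaves with O5 as carbon monoxide. On the right, O6-C7 rises to a double bond, C1-C3 rises to a double bond, C9-O5 rises to a triple bond, and C3-C7 drops to a single bond. As drawn, from left to right, this step is a loss of carbon monoxide from a furan-2,3-dione to an alpha-oxoketene.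

The saddle point of this step and the minima on both sides were optimised at B3LYP-D3(BJ)/def2-SVP; every other level you meet here is a single point on those geometries. So what is open? How high is the barrier at each level, how large is the reaction energy, and how far does each barrier lie from the one at the geometry's own level?

Barriers are counted from the reactant at its lowest located minimum; unless something else is named they are given in electronic energy, in the gas phase, at B3LYP-D3(BJ)/def2-SVP. Your reference number is a 28.0 kcal/mol barrier in electronic energy above the reactant at its lowest located minimum at B3LYP-D3(BJ)/def2-SVP in the gas phase. Next come the two single points that differ from it in basis set alone. The first of them yields a 27.0 kcal/mol barrier in electronic energy above the reactant at its lowest located minimum at B3LYP-D3(BJ)/6-31G(d)//B3LYP-D3(BJ)/def2-SVP in the gas phase. The second yields a 24.8 kcal/mol barrier in electronic energy above the reactant at its lowest located minimum at B3LYP-D3(BJ)/def2-TZVP//B3LYP-D3(BJ)/def2-SVP in the gas phase. Now take a second functional: the calculation arrives at a 31.9 kcal/mol barrier in electronic energy above the reactant at its lowest located minimum at PBE0-D3(BJ)/def2-TZVP//B3LYP-D3(BJ)/def2-SVP in the gas phase. Two levels with a third functional remain. One of them comes to a 32.5 kcal/mol barrier in electronic energy above the reactant at its lowest located minimum at ωB97X-D/def2-SVP//B3LYP-D3(BJ)/def2-SVP in the gas phase. The other has a 28.8 kcal/mol barrier in electronic energy above the reactant at its lowest located minimum at ωB97X-D/6-311+G(d,p)//B3LYP-D3(BJ)/def2-SVP in the gas phase.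

Now the reaction energies, in the same order of levels. You begin with a reaction energy of 21.8 kcal/mol in electronic energy between the separate, relaxed molecules of the two sides at B3LYP-D3(BJ)/def2-SVP in the gas phase. The two basis-set single points give a reaction energy of 22.1 kcal/mol in electronic energy between the separate, relaxed molecules of the two sides at B3LYP-D3(BJ)/6-31G(d)//B3LYP-D3(BJ)/def2-SVP in the gas phase and a reaction energy of 15.3 kcal/mol in electronic energy between the separate, relaxed molecules of the two sides at B3LYP-D3(BJ)/def2-TZVP//B3LYP-D3(BJ)/def2-SVP in the gas phase. The second functional gives a reaction energy of 24.7 kcal/mol in electronic energy between the separate, relaxed molecules of the two sides at PBE0-D3(BJ)/def2-TZVP//B3LYP-D3(BJ)/def2-SVP in the gas phase. The third gives a reaction energy of 21.8 kcal/mol in electronic energy between the separate, relaxed molecules of the two sides at ωB97X-D/def2-SVP//B3LYP-D3(BJ)/def2-SVP in the gas phase and a reaction energy of 15.3 kcal/mol in electronic energy between the separate, relaxed molecules of the two sides at ωB97X-D/6-311+G(d,p)//B3LYP-D3(BJ)/def2-SVP in the gas phase.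

Go through the order once again and set each barrier against your reference number. For the first basis set, in electronic energy in the gas phase, the change from B3LYP-D3(BJ)/def2-SVP to B3LYP-D3(BJ)/6-31G(d)//B3LYP-D3(BJ)/def2-SVP moves the barrier, counted from the reactant at its lowest located minimum, by 1.0 kcal/mol, which counts as about the same. For the second, in electronic energy in the gas phase, the change from B3LYP-D3(BJ)/def2-SVP to B3LYP-D3(BJ)/def2-TZVP//B3LYP-D3(BJ)/def2-SVP lowers the barrier, counted from the reactant at its lowest located minimum, by 3.1 kcal/mol. Turning to the second functional, in electronic energy in the gas phase, the change from B3LYP-D3(BJ)/def2-SVP to PBE0-D3(BJ)/def2-TZVP//B3LYP-D3(BJ)/def2-SVP raises the barrier, counted from the reactant at its lowest located minimum, by 3.9 kcal/mol. With the third functional, in electronic energy in the gas phase, the change from B3LYP-D3(BJ)/def2-SVP to ωB97X-D/def2-SVP//B3LYP-D3(BJ)/def2-SVP raises the barrier, counted from the reactant at its lowest located minimum, by 4.5 kcal/mol. And on the final level, in electronic energy in the gas phase, the change from B3LYP-D3(BJ)/def2-SVP to ωB97X-D/6-311+G(d,p)//B3LYP-D3(BJ)/def2-SVP moves the barrier, counted from the reactant at its lowest located minimum, by 0.9 kcal/mol, which counts as about the same.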